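I start with what is drawn. The donor is `[BH3-:6][NH3+:8]`: boron B6 carries H6, and the neighbouring nitrogen N8 carries H8. The acceptor is `[CH:7](=[N:2]\c1ccoc1)/c1ccccc1`. Its carbon C7 bears a phenyl ring and one hydrogen. Its nitrogen N2 bears a furyl ring. The products are `BN` and `c1ccc(CNc2ccoc2)cc1`.

Now the bonds. B6-H6 breaks and H6-C7 forms. H8-N8 breaks and H8-N2 forms. C7-N2 drops to a single bond.

What would one say from the structures alone? The forecaster reasoned that the hydrogen from boron goes to the carbon and the hydrogen from nitrogen goes to the imine nitrogen, so that the polarities of the two partners should suit each other. It reasoned that the phenyl ring should steady the carbon as the hydride arrives. The furyl ring was expected to help the hydride transfer and to hinder the proton transfer somewhat. The cost was expected to come from stretching two donor bonds at once and from bringing both hydrogens over the imine. For the reaction energy the forecaster argued that saturating the double bond should release energy, and that the donor should give up its hydrogens cheaply.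

I need a convention before any energy: the level is ωB97M-V/def2-TZVP//B3LYP-D3(BJ)/def2-SVP in the gas phase and the energies are given in electronic energy, unless something else is named; a barrier is counted from the separated molecules. With that fixed, the saddle point stands at a barrier of 11.1 kcal/mol in electronic energy above the separated molecules at ωB97M-V/def2-TZVP//B3LYP-D3(BJ)/def2-SVP in the gas phase. On the climb: the blind forecast of 22.0 kcal/mol for the barrier in electronic energy above the separated molecules at ωB97M-V/def2-TZVP//B3LYP-D3(BJ)/def2-SVP in the gas phase was 10.9 kcal/mol too high. Across the whole step I find a reaction energy of -27.1 kcal/mol in electronic energy between the separate, relaxed molecules of the two sides at ωB97M-V/def2-TZVP//B3LYP-D3(BJ)/def2-SVP in the gas phase. The blind forecast of -20.0 kcal/mol for the reaction energy in electronic energy between the separate, relaxed molecules of the two sides at ωB97M-V/def2-TZVP//B3LYP-D3(BJ)/def2-SVP in the gas phase was 7.1 kcal/mol too high.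

Next question: from where do I count? With the other starting point, the same saddle point means a barrier of 20.8 kcal/mol in electronic energy above the complex of the two partners at ωB97M-V/def2-TZVP//B3LYP-D3(BJ)/def2-SVP in the gas phase. At the geometry's own level, counted from the complex of the two partners the barrier in electronic energy at B3LYP-D3(BJ)/def2-SVP in the gas phase is 11.6 kcal/mol higher than counted from the separated molecules. The depth of the complex is no sharp number here: in a double-zeta basis close partners borrow each other's basis functions, and that lowers both the complex and the transition state by a few kcal/mol against the separated molecules.

Now I change the level. I find that keeping the structures of the saddle point and of the minima on both sides as B3LYP-D3(BJ)/def2-SVP gave them, the barrier in electronic energy above the separated molecules in the gas phase is 5.5 kcal/mol at B3LYP-D3(BJ)/def2-SVP, 9.9 kcal/mol at B3LYP-D3(BJ)/def2-TZVP, 8.0 kcal/mol at M06-2X/6-311+G(d,p) and 11.1 kcal/mol at ωB97M-V/def2-TZVP. Against the geometry's own level, going from B3LYP-D3(BJ)/def2-SVP to B3LYP-D3(BJ)/def2-TZVP//B3LYP-D3(BJ)/def2-SVP, in electronic energy in the gas phase, raises the barrier, counted from the separated molecules, by 4.4 kcal/mol. Likewise, going from B3LYP-D3(BJ)/def2-SVP to M06-2X/6-311+G(d,p)//B3LYP-D3(BJ)/def2-SVP, in electronic energy in the gas phase, raises the barrier, counted from the separated molecules, by 2.5 kcal/mol.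

The medium comes at the end. For toluene, going from the gas phase to a conductor-like polarizable continuum model of toluene at B3LYP-D3(BJ)/def2-SVP, in electronic energy, raises the barrier, counted from the separated molecules, by 5.4 kcal/mol, and going from the gas phase to the SMD (solvation model based on density) continuum model of toluene at B3LYP-D3(BJ)/def2-SVP, in electronic energy, raises the barrier, counted from the separated molecules, by 5.5 kcal/mol. For acetonitrile, going from the gas phase to a conductor-like polarizable continuum model of acetonitrile at B3LYP-D3(BJ)/def2-SVP, in electronic energy, raises the barrier, counted from the separated molecules, by 9.7 kcal/mol, and going from the gas phase to the SMD (solvation model based on density) continuum model of acetonitrile at B3LYP-D3(BJ)/def2-SVP, in electronic energy, raises the barrier, counted from the separated molecules, by 10.6 kcal/mol.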